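Start with what sits on the reacting atoms of `CC[S:1]([CH2:6][CH3:5])=[N:8]C(=O)c1ccc(Br)cc1`: sulfur S1 carries two ethyl groups and a double bond to N8, and N8 carries a benzoyl group with bromine in the para position of its ring. The whole step, with labels on the reacting atoms, is `CC[S:1]([CH2:6][CH3:5])=[N:8]C(=O)c1ccc(Br)cc1>>[CH2:5]=[CH2:6].CC[S:1][NH:8]C(=O)c1ccc(Br)cc1`. As drawn, from left to right, this step is a syn elimination of a sulfilimine over five centres, the nitrogen taking the beta hydrogen, giving an alkene and a sulfenamide.

Which of the two ethyl groups takes part? You can read that from the labels. C6 is the methylene carbon bonded to S1, and C5 is the methyl carbon at the end of that chain, with H5 among its three hydrogens. The other ethyl group bears no labels. What sits at N8? As drawn it has two neighbours, S1 and the carbonyl carbon of the benzoyl group, and it bears no hydrogen. And at C6? Two hydrogens, beside its bonds to S1 and C5.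

Now the bonds, and you can take them from the two sides of the arrow. Which one is new? H5-N8 forms, while H5-C5 breaks and C6-S1 breaks. C5-C6 rises to a double bond, and these two carbons stand apart as ethene, `[CH2:5]=[CH2:6]`. What is new in the other product? In the sulfenamide `CC[S:1][NH:8]C(=O)c1ccc(Br)cc1`, N8 bears the former H5 and the benzoyl group, and S1 bears its ethyl group and a single bond to N8.

The class here is one where one molecule passes through the saddle point; the barriers stand above the reactant at its lowest located minimum, and B3LYP-D3(BJ)/def2-SVP supplied energies, geometries and harmonic frequencies, for an ideal gas at 298.15 K and 1 atm. Three terms lead from the electronic barrier to the free energy of activation: zero-point energy, thermal enthalpy, and minus the temperature times the entropy, each as a change. This step's correction, -3.6 kcal/mol, is the barrier in free energy, 22.3 kcal/mol, less the electronic barrier, 25.9 kcal/mol. In the 95 steps counted for this class the median correction is -3.6 kcal/mol, four in five from -4.2 kcal/mol to -3.1 kcal/mol; this step's correction lies inside that range. Expect a further step's barrier in free energy to be its electronic barrier less 3.6 kcal/mol, with a margin of 0.6 kcal/mol, as in at least four of five counted steps of the class. Applied here the rule yields 22.3 kcal/mol, the calculation 22.3 kcal/mol; that leaves 0.0 kcal/mol, which is inside the margin. This step's electronic barrier is better taken from ωB97M-V/def2-TZVP, which on the same geometries gives 37.1 kcal/mol.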